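Which bonds change in `C=CC[N+:5](=[CH2:8])[O-:4].C1CC1[CH:2]=[CH2:3]>>C=CC[N:5]1[CH2:8][C@@H:2](C2CC2)[CH2:3][O:4]1`, and what barrier does this step have?

Two bonds have to be made, C8-C2 and O4-C3, while C8-N5 drops to a single bond and C2-C3 drops to a single bond. As drawn, from left to right, this step is a 1,3-dipolar cycloaddition of a nitrone to an alkene.

Take the molecules one at a time. The nitrone is `C=CC[N+:5](=[CH2:8])[O-:4]`. Its nitrogen, N5, carries a formal positive charge and three substituents: the oxygen O4, which carries a formal negative charge; the methylene carbon C8, joined to N5 by the double bond; and an allyl group. That allyl group has a terminal double bond of its own, and this double bond stands unchanged in the product as drawn. N5-O4 is drawn as a single bond on both sides of the arrow.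

The alkene is `[CH2:3]=[CH:2]C1CC1`. Its double bond joins C2 and C3. C3 is a methylene end, and C2 bears one hydrogen and a cyclopropyl group, a ring of three carbons that stands intact on both sides of the arrow.

The pairing of the ends is fixed by the drawing: C8 bonds to C2, the carbon with the cyclopropyl group, and O4 bonds to the methylene end C3. At the saddle point the reacting atoms C8, N5, O4, C3 and C2 form a ring of five atoms, and the transition state is exo.

The product is `C=CC[N:5]1[CH2:8][C@@H:2](C2CC2)[CH2:3][O:4]1`. Its new ring is closed by C8-C2 and O4-C3, and the formal charges on N5 and O4 are gone. N5 now bears the allyl group as a neutral ring nitrogen, and C2 is a stereocentre bearing the cyclopropyl group and its hydrogen.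

Electronic energies in the gas phase, barriers from the separated molecules; both levels on geometries from B3LYP-D3(BJ)/def2-SVP. This step's barrier is 16.9 kcal/mol at B3LYP/def2-SVP and 9.4 kcal/mol at B3LYP-D3(BJ)/def2-SVP: it moves by -7.5 kcal/mol. That move has a median of -8.6 kcal/mol in its class (299 steps computed alike) and runs from -10.1 kcal/mol to -7.3 kcal/mol in eight of ten: this step lies inside that span. The barrier at B3LYP/def2-SVP with the class's median added came within 1.5 kcal/mol of the barrier at B3LYP-D3(BJ)/def2-SVP in eight of ten or more of these steps: allow for as much on a next step of the class. Tried on this step: 8.3 kcal/mol expected, 9.4 kcal/mol found at B3LYP-D3(BJ)/def2-SVP: off by 1.1 kcal/mol, inside the allowance.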